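At the reactant end of the path every bond is as drawn: `C[C@H:2]1[O:5][CH:7]=[C:4]1Br` is a four-membered ring. Its ring atoms, in order, are C2, O5, C7 and C4. C2 carries the methyl group and one hydrogen, C4 carries the bromine, and C7 carries one hydrogen. The only double bond of the ring joins C7 and C4, while O5 is bonded to C2 and to C7 by single bonds.

With labels on the reacting atoms, the reaction is `C[C@H:2]1[O:5][CH:7]=[C:4]1Br>>C/[CH:2]=[C:4](\Br)[CH:7]=[O:5]`.

As drawn, from left to right, this step is a four-electron ring opening of a 2H-oxete.

The labels tell which bonds must change. O5-C2 breaks, and the ring is lost with it. O5-C7 rises to a double bond, C4-C2 rises to a double bond, and C7-C4 drops to a single bond. The methyl group stays on C2 and the bromine stays on C4. Read from the methyl end, the drawn product `C/[CH:2]=[C:4](\Br)[CH:7]=[O:5]` has C2 doubly bonded to C4, C4 singly bonded to C7, and C7 doubly bonded to O5. C4 has no hydrogen on either side of the arrow, and C7 keeps its one hydrogen.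

What follows is electronic energy at B3LYP-D3(BJ)/def2-SVP in the gas phase wherever nothing else is named, with each barrier counted from the minimum at the reactant end of the path. Charges are IAO charges and bond orders are Wiberg bond orders in the IAO basis. What do O5 and C2, the two atoms of the one bond that breaks, show on the climb? 24% into the stretch of the path in which the bonds change, the electronic energy at B3LYP-D3(BJ)/def2-SVP in the gas phase stands at 17.3 kcal/mol above the minimum at the reactant end of the path; O5-C2 is 1.78 Å long (bond order 0.75).

Where does the transition state lie? The transition state comes at 50% of the stretch of the path in which the bonds change. Judged by how far the bond changes have come, the transition state is central.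

How high does it stand above the four-membered ring? The calculation finds a 22.9 kcal/mol barrier in electronic energy above the minimum at the reactant end of the path at B3LYP-D3(BJ)/def2-SVP in the gas phase, and next to it stands a 26.0 kcal/mol barrier in electronic energy above the minimum at the reactant end of the path at ωB97M-V/def2-TZVP//B3LYP-D3(BJ)/def2-SVP in the gas phase.

At what place on the path is O5-C2 at the middle of its change? O5-C2 reaches half of its change at 53% of the stretch of the path in which the bonds change.

How many stages does the path run through? The path has a single stage.

And what of O5 and C2 beyond the transition state? 75% into the stretch of the path in which the bonds change, the electronic energy at B3LYP-D3(BJ)/def2-SVP in the gas phase stands at 17.0 kcal/mol above the minimum at the reactant end of the path; O5-C2 is 2.17 Å long (bond order 0.23). At 75% of that stretch the path is not yet at its end: the energy there lies 46.5 kcal/mol above the minimum at the product end of the path. The calculation gives a reaction energy of -29.5 kcal/mol in electronic energy between the minima at the two ends of the path at B3LYP-D3(BJ)/def2-SVP in the gas phase.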